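Exam question: what has to happen to the bonds in the step `CC(C)(C)[CH:6]=[N+:7]=[N-:8].C[C:2]#[C:1]c1ncco1>>CC(C)(C)[C@H:6]1[N:7]=[N:8][C:2](C)=[C:1]1c1ncco1`, what does its transition state look like, and what energy does it take?

A tert-butyl group sits on C6, which also carries one hydrogen and is joined by a drawn double bond to N7. N7 bears the formal positive charge and the terminal N8 the formal negative charge. On the other molecule, C1 carries an oxazolyl ring, attached through the ring carbon that lies between the ring nitrogen and the ring oxygen, while C2 carries a methyl group. Partner A is `CC(C)(C)[CH:6]=[N+:7]=[N-:8]`, which bears C6, N7 and N8, and partner B is `C[C:2]#[C:1]c1ncco1`, which bears C1 and C2.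

The step drawn here, read from left to right, is a 1,3-dipolar cycloaddition of a diazo compound to an alkyne.

Two bonds form, C6-C1 and N8-C2, and they close a ring of five atoms: C6, N7, N8, C2 and C1. C6-N7 drops to a single bond. C1-C2, a triple bond as drawn, stands as a double bond in the product. The tert-butyl group stays on C6, the oxazolyl ring on C1 and the methyl group on C2.

The forecaster reasoned that the carbon end of partner A should be the nucleophilic terminus. It reasoned that the oxazolyl ring should polarise the triple bond and make C1 the electrophilic carbon (probably a mistake, since such a ring usually makes the far carbon, C2, the electrophilic one). From this the forecaster concluded that C6-C1 should be clearly further along than N8-C2 at the transition state. It expected the C6-C1 distance to be the shorter of the two. For the barrier, the forecaster reasoned that the triple bond would have to bend on its way into the ring, and that the oxazolyl ring should partly compensate.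

Now the transition state. The optimised saddle point has 2.30 Å for C6-C1 and 2.27 Å for N8-C2 at the transition state. On the carbon-carbon distance, the forecast of 2.20 Å for C6-C1 turned out 0.10 Å too short, which counts as a hit. The forecast of 2.50 Å for N8-C2 turned out 0.23 Å too long.

To say how far each bond has come, by bond order is meant the Wiberg bond order in the IAO basis, by charge the IAO charge, at B3LYP-D3(BJ)/def2-SVP. The bond order of C6-C1 at the transition state, 0.28, and that of N8-C2, 0.26, are about the same. C6-C1 stands at 27% of its change in bond order at the transition state, and N8-C2 stands at 24% of its change in bond order. The structure also has a synchronicity of 0.93 at the transition state. The blind forecast that C6-C1 would be further along than N8-C2 at the transition state stays open: the calculation does not settle it. The drawn multiple bonds of the two partners stand at a bond order of 1.33 for C6-N7 at the transition state and a bond order of 2.41 for C1-C2. Where does this point lie on the path? The saddle point is early, and the path runs in one stage.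

What about the frontier orbitals of the two partners? The gap from the HOMO of partner A to the LUMO of partner B at B3LYP-D3(BJ)/def2-SVP, 4.7 eV, is smaller than the gap from the HOMO of partner B to the LUMO of partner A at B3LYP-D3(BJ)/def2-SVP, 5.2 eV.

How high is the barrier? Unless something else is named, an energy here is an electronic energy at ωB97M-V/def2-TZVP on geometries from B3LYP-D3(BJ)/def2-SVP in the gas phase and a barrier is counted from the complex of the two partners. The calculation gives a barrier of 17.6 kcal/mol at ωB97M-V/def2-TZVP//B3LYP-D3(BJ)/def2-SVP in the gas phase, in electronic energy, above the complex of the two partners. The blind forecast of 14.0 kcal/mol for the barrier in electronic energy above the complex of the two partners at ωB97M-V/def2-TZVP//B3LYP-D3(BJ)/def2-SVP in the gas phase turned out 3.6 kcal/mol too low. At the far end of the path stands the product, with a reaction energy of -55.8 kcal/mol at ωB97M-V/def2-TZVP//B3LYP-D3(BJ)/def2-SVP in the gas phase, in electronic energy, between the minima at the two ends of the path.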